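Here is the problem as it is set. We take `C[CH2:7][CH:8]=O.N[NH:5]N>>C[CH3:7].N[N:5](N)[CH:8]=O`, propanal meeting triazane, and we are asked how high the barrier stands and what the four changing bonds measure at the transition state. The RGD1 data set reports no path followed from this saddle point at a DFT level; it assigned the saddle point to this reaction with a trained classifier. The saddle point and the energies are the set's: electronic energies at B3LYP-D3/TZVP in the gas phase, each side as the set optimised it, each molecule on its own. Ours, at B3LYP-D3(BJ)/def2-SVP on the set's geometries, are the bond orders (Wiberg, IAO basis) and the IAO charges.

We begin with what the drawings tell us. In the reactants H5 sits on N5, the central nitrogen that carries two amino groups, and C7 is the methylene carbon bonded to the formyl carbon C8. In the products the former H5 sits on C7, giving ethane, and N5 is bonded to C8. Two bonds form, C7-H5 and C8-N5. Two bonds break, N5-H5 and C7-C8. The reacting atoms N5, H5, C7 and C8 make a ring of four atoms at the transition state.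

What would one say without a computer? The forecaster reasoned that the carbonyl oxygen should let the nitrogen approach the formyl carbon with some nucleophilic character. It thought the amino groups would make the nitrogen a better donor. The forecaster judged that the ethyl carbon would be a poor acceptor of hydrogen and that the carbon-carbon bond would be strong. Cleaving that bond inside a tight ring was expected to be very costly. For the hydrogen, the forecaster pictured a position between the two atoms but closer to nitrogen, since it thought the carbon-carbon bond would be only partly broken when the hydrogen begins to move.

Now we ask how high. The calculation finds a barrier of 58.1 kcal/mol above the separate reactants. On that height, the blind forecast of 58.0 kcal/mol for the barrier came out 0.1 kcal/mol too low, which counts as a hit. For the balance of the two sides we have a reaction energy that comes to -11.6 kcal/mol. The way back then carries a reverse barrier of 69.6 kcal/mol above the separate products.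

Next, where is the hydrogen? The optimised saddle point has C7-H5 at 1.52 Å at the transition state and N5-H5 at 1.21 Å. The forecast of 1.50 Å for C7-H5 came out 0.02 Å too short, which counts as a hit. As to the nitrogen side, the forecast of 1.30 Å for N5-H5 came out 0.09 Å too long, which counts as a hit.

What of the two heavy-atom bonds? In the same structure we read C8-N5 at 1.62 Å and C7-C8 at 2.13 Å. In bond-order terms, the bond order of C8-N5 at the transition state, 0.72, is larger than that of C7-H5, 0.28, and C8-N5 is further along than C7-H5 at the transition state. Over the whole ring, the four forming and breaking bonds have made 50% of their change in bond order on average at the transition state.

Answer: a barrier of 58.1 kcal/mol above the separate reactants at B3LYP-D3/TZVP; C7-H5 at 1.52 Å and C8-N5 at 1.62 Å and N5-H5 at 1.21 Å and C7-C8 at 2.13 Å at the transition state.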